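`CO[C:9]#[CH:1].C[S:5][OH:6]>>CO[C:9](=[CH2:1])[S@@:5](C)=[O:6]` and `FC(F)(F)[C:9]#[CH:1].C[S:5][OH:6]>>C[S@@:5]([C:9](C(F)(F)F)=[CH2:1])=[O:6]`.

Taken from left to right as drawn, the one reaction is a syn addition of a sulfenic acid to an alkyne over five centres, giving the vinyl sulfoxide and so is the other.

Same in both: the sulfenic acid on the left-hand side, with S5 bonded to O6 and O6 to H6, beside a terminal alkyne with C9 triple-bonded to C1 and one hydrogen on C1. So each left-hand side is two separate molecules, and each right-hand side is one, the vinyl sulfoxide, with C1 as a methylene end. New on the right in both: C1-H6 and C9-S5. Gone: O6-H6. C1-C9 is drawn triple on the left and double on the right, and S5-O6 single on the left and double on the right. The one changed group: the methoxy member has a methoxy group on C9, bound through its oxygen, and the trifluoromethyl member has a trifluoromethyl group on C9, bound through its carbon. On both sides of each reaction that group sits on C9 itself, an atom whose bonds change, and stands next to C1; on the right-hand side it shares C9 with S5.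

Both reaction energies are defined alike: the difference between the separate, relaxed molecules of the two sides, with the left-hand side subtracted; only the medium changes; the reaction energies stay electronic and at B3LYP-D3(BJ)/def2-SVP; a difference of 1.0 kcal/mol or less is too close to call; above that, the lower reaction energy is the more negative or less positive one; the same structures, those optimised in the gas phase, are used in both media.

Taken in the gas phase, the reaction energy is -35.3 kcal/mol in the methoxy member's case and -32.0 kcal/mol in the trifluoromethyl member's; the difference comes to 3.3 kcal/mol, and the lower value belongs to the methoxy member.

For the reaction energy in a conductor-like polarizable continuum model of acetonitrile the calculation returns -34.0 kcal/mol for the methoxy member and -30.7 kcal/mol for the trifluoromethyl member; the difference comes to 3.3 kcal/mol, and the lower value belongs to the methoxy member.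

On paper, the trifluoromethyl member's reaction forwards and the methoxy member's backwards add up to an exchange, whose energy is the trifluoromethyl member's reaction energy less the methoxy member's.

Between the gas phase and the conductor-like model of acetonitrile the shifts in reaction energy are +1.3 kcal/mol for the methoxy member, +1.3 kcal/mol for the trifluoromethyl member: the difference stays at +3.3 kcal/mol, the same to the tenth.

From 172 reactions of this class 217 pairs were formed and counted: the median sizes are 0.7 kcal/mol for the shift of a reaction energy and 0.5 kcal/mol for the change of a difference; in eight pairs out of ten the change stays at 0.9 kcal/mol or less; a lower member can be named in the gas phase in 144 pairs: in the conductor-like model of acetonitrile the same member is lower in 133, the other in none, and the call is too close in 11; this pair was itself counted.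

For a pair of the class that was not counted, take the difference in the conductor-like model of acetonitrile to be its value in the gas phase: within 0.9 kcal/mol of that value eight times out of ten; in 133 of the 144 ranked pairs the lower member stays the same; for a single reaction energy the median shift is 0.7 kcal/mol, above the difference's 0.5 kcal/mol yet under two times that; the accuracy of the continuum model is not what these counts test.

In this pair the difference is the same to the tenth at both settings, within the rule's 0.9 kcal/mol; the methoxy member stays the lower member, in the gas phase and in the conductor-like model of acetonitrile.

How often such an estimate holds was counted on some computed cases of the class; for further cases it may hold less often.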